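`C[C@:4]12[CH:6]=[CH:1][C@H:7]([C:5](=O)[O:9]1)[C:3](CO)=[CH:11]2>>C[c:4]1[cH:6][cH:1][cH:7][c:3](CO)[cH:11]1.O=[C:5]=[O:9]`

`O=[C:5]1[C@@H:7]2[CH:1]=[CH:6][C@:4](C(F)(F)F)([O:9]1)[CH:11]=[C:3]2CO>>O=[C:5]=[O:9].OC[c:3]1[cH:7][cH:1][cH:6][c:4](C(F)(F)F)[cH:11]1`

Read from left to right, both reactions drawn here are of one class: each is a retro-Diels-Alder loss of carbon dioxide from the bicyclic adduct of a 2-pyrone and an alkyne.

Handedness aside, the single change between the two structures is the group on C4: a methyl group in the methyl member, a trifluoromethyl group in the trifluoromethyl member. Everything else in the two drawings is alike, except that the bicyclic skeletons are drawn as mirror images; the hand is arbitrary, since both enantiomers of a member react with the same barrier. Each molecule is a bicyclic lactone built from six-membered rings, with C4 and C7 as its bridgeheads. Three bridges of two atoms run between them: the alkene C6 and C1, the alkene C11 and C3, and the lactone bridge O9 and C5, in which C5 carries a carbonyl oxygen. C7 bears one hydrogen, and a hydroxymethyl group stands on C3. In both reactions C7-C5 and C4-O9 break, and no bond forms between atoms that were apart. The lactone bridge leaves as carbon dioxide: O9-C5 rises to a double bond, and C5 keeps its carbonyl oxygen. C7-C1, C7-C3, C6-C4 and C4-C11 gain double-bond character. The six carbons C4, C6, C1, C7, C3 and C11 become a benzene ring. The changed group sits directly on a reacting atom: C4 is the bridgehead that loses its bond to O9. The hydroxymethyl group on C3 sits next to C7, the bridgehead that loses its bond to C5. Each member gives carbon dioxide and a benzene ring carrying its group on C4 and the hydroxymethyl group on C3, with C11 between those two ring carbons.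

Either member's barrier starts from the reactant at its lowest located minimum; one set of geometries, from B3LYP-D3(BJ)/def2-SVP, serves both levels; every barrier below is an electronic energy in the gas phase; gaps of 1.0 kcal/mol or less are left uncalled.

For the methyl member the barrier at B3LYP/def2-SVP is 11.8 kcal/mol, for the trifluoromethyl member it is 15.0 kcal/mol; between the two lies a gap of 3.2 kcal/mol, the methyl member being the lower.

At B3LYP-D3(BJ)/def2-SVP one finds a barrier of 10.7 kcal/mol for the methyl member and of 14.7 kcal/mol for the trifluoromethyl member; the methyl member's is the lower by 4.0 kcal/mol.

From B3LYP/def2-SVP to B3LYP-D3(BJ)/def2-SVP the methyl member's barrier moves by -1.1 kcal/mol and the trifluoromethyl member's by -0.3 kcal/mol; the trifluoromethyl member's barrier less the methyl member's makes a gap of +3.2 kcal/mol before the change and of +4.0 kcal/mol after, a move of 0.8 kcal/mol.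

Taking the counted pairs of the class together, 329 pairs of 247 reactions, barriers move by 0.3 kcal/mol in the median, gaps by 0.1 kcal/mol, each taken without its sign; in eight of ten pairs the gap moves by 0.3 kcal/mol at most; 126 of the pairs have a gap that is called at B3LYP/def2-SVP: at B3LYP-D3(BJ)/def2-SVP the order is kept in 116 of these, turned round in none and too close to call in 10; this pair is one of those counted.

When a further pair of the class is taken up, the gap at B3LYP/def2-SVP stands for the gap at B3LYP-D3(BJ)/def2-SVP, give or take 0.3 kcal/mol in eight cases of ten; a single barrier is another matter: its median move, 0.3 kcal/mol, is at least twice the gap's, 0.1 kcal/mol; these numbers are on the change of level alone, not on how true either level is.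

For this pair the gap's move is 0.8 kcal/mol: beyond the 0.3 kcal/mol that covers eight cases of ten; the order of the two holds, with the methyl member the lower at B3LYP/def2-SVP as at B3LYP-D3(BJ)/def2-SVP.

How often such an estimate holds was counted on some computed cases of the class; for further cases it may hold less often.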